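`C[C:1]1=[CH:9][CH2:10][CH:3]=[C:4](c2ccccc2Cl)[CH2:6]1`

One group separates the two reactions, the substituent on C4: a 2-chlorophenyl group in `C[C:1]1=[CH:9][CH2:10][CH:3]=[C:4](c2ccccc2Cl)[CH2:6]1`, a trimethylsiloxy group in `C[C:1]1=[CH:9][CH2:10][CH:3]=[C:4](O[Si](C)(C)C)[CH2:6]1`. Everything else in the two reactants is identical. Each is a six-membered ring with two ring double bonds, two methylene carbons between them and a methyl group on a ring carbon. In both reactions H10-C10 breaks, C6-H6 breaks and H10-H6 forms. The ring ends as a benzene ring, here `C[c:1]1[cH:9][cH:10][cH:3][c:4](-c2ccccc2Cl)[cH:6]1` for the 2-chlorophenyl member, and molecular hydrogen leaves. The substituent stands on an atom that neither gains nor loses a bond as drawn. C4 is bonded to C6, the methylene carbon that gives up H6, and to C3, which joins it to C10, the methylene carbon that gives up H10.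

Three questions are open. What does exchanging the group do to the barrier? What happens at the transition state to C6-H6, the breaking bond beside the group, and to H10-C10, the breaking bond at the opposite ring carbon? Where does each reaction end?

Barriers are counted from the minimum at the reactant end of the path; unless something else is named they are given in electronic energy, in the gas phase, at ωB97M-V/def2-TZVP//B3LYP-D3(BJ)/def2-SVP. For the barrier of this pair, from the trimethylsiloxy member to the 2-chlorophenyl member the barrier in electronic energy above the minimum at the reactant end of the path at ωB97M-V/def2-TZVP//B3LYP-D3(BJ)/def2-SVP in the gas phase goes down by 2.9 kcal/mol, from 52.7 kcal/mol to 49.8 kcal/mol.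

Now the transition states, one member at a time. How long has each breaking bond become? H10-C10 at the transition state of the 2-chlorophenyl member, 1.51 Å, and C6-H6, 1.50 Å, are about the same. In the other member, H10-C10 at the transition state of the trimethylsiloxy member, 1.51 Å, and C6-H6, 1.50 Å, are about the same.

Lengths give one measure and bond orders give another. By bond order is meant the Wiberg bond order in the IAO basis, at B3LYP-D3(BJ)/def2-SVP. Which of the two breaking bonds has come further in each structure? At the transition state of the 2-chlorophenyl member, H10-C10 and C6-H6 are about equally far along, and at the transition state of the trimethylsiloxy member, H10-C10 and C6-H6 are about equally far along.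

The forming bond H10-H6 still has to be brought in, and the two structures can now be set side by side. Across the pair, the two members are about the same in the H10-H6 distance, the H10-C10 distance, the C6-H6 distance, the share of its change in bond order that H10-H6 has made, the share of its change in bond order that H10-C10 has made and the share of its change in bond order that C6-H6 has made, all at the transition state. For the place of the saddle point between the two ends of the path, the transition state is central in both members.

Where does each reaction end? The reaction energy in electronic energy between the minima at the two ends of the path at ωB97M-V/def2-TZVP//B3LYP-D3(BJ)/def2-SVP in the gas phase for the trimethylsiloxy member, 2.1 kcal/mol, and that for the 2-chlorophenyl member, 1.4 kcal/mol, are about the same.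

The barrier can also be read with the method used to optimise the geometries. The 2-chlorophenyl member has a barrier of 45.5 kcal/mol in electronic energy above the minimum at the reactant end of the path at B3LYP-D3(BJ)/def2-SVP in the gas phase for the 2-chlorophenyl member. The trimethylsiloxy member has a barrier of 48.7 kcal/mol in electronic energy above the minimum at the reactant end of the path at B3LYP-D3(BJ)/def2-SVP in the gas phase for the trimethylsiloxy member.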